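`[H]/N=C/[NH:3]/[CH:8]=[C:1](\C)C=C`

A methyl group and a vinyl group sit on C1, one end of a carbon-carbon double bond, and the other end, C8, carries one hydrogen and the nitrogen N3: `[H]/N=C/[NH:3]/[CH:8]=[C:1](\C)C=C>>[H]/N=C/[N@H+:3]1[CH-:8][C@@:1]1(C)C=C`. The class of this step gathers steps that start from one molecule, drawn from a public data set and recomputed alike, in each of which, as here, a carbon-nitrogen bond forms and a carbon-carbon double bond becomes a single bond. For the class it counts which bonds change and which of them share an atom, nothing else in the molecule; no member has more than 10 non-hydrogen atoms. The reactant is an open chain of eight non-hydrogen atoms, uncharged as drawn. N3 bears one hydrogen, and its other neighbour besides C8 is a carbon with one hydrogen, double-bonded to a terminal imine nitrogen that carries a hydrogen of its own. C1 bears no hydrogen, and its vinyl group places a second carbon-carbon double bond directly beside the reacting one. N3 is bonded to C8 in the reactant, and the step joins it to C1 as well: N3-C1 forms, and C1-C8 drops to a single bond. At the saddle point the reacting atoms form a ring of three atoms. The product holds a new three-membered ring of N3, C8 and C1. In it N3 bears one hydrogen and the positive formal charge, C8 bears one hydrogen and the negative formal charge, and C1 bears the methyl and vinyl groups. Electronic energies in the gas phase, barriers from the minimum at the reactant end of the path; both levels on geometries from B3LYP-D3(BJ)/def2-SVP. This step's barrier reads 80.3 kcal/mol at M06-2X/def2-TZVP and 78.4 kcal/mol at ωB97M-V/def2-TZVP, a move by -1.9 kcal/mol. The 96 steps of its class computed alike show -1.2 kcal/mol in the median for that change, eight of ten between -2.0 kcal/mol and 0.0 kcal/mol: this step lies inside that span. To estimate the barrier at ωB97M-V/def2-TZVP of a next step computed alike, take its barrier at M06-2X/def2-TZVP, add the median of the class and keep 1.2 kcal/mol as allowance; eight of ten or more of the counted steps lay inside. With nothing added this step's barriers at M06-2X/def2-TZVP and at ωB97M-V/def2-TZVP lie 1.9 kcal/mol apart; with the median added the sum reads 79.1 kcal/mol and misses by 0.7 kcal/mol: within the allowance. This step is one of the 96 steps counted.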